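Ring first: in `C[S@@:1](=[O:2])[S:7][CH2:4]c1ncco1>>C[S:1][OH:2].c1coc([CH:4]=[S:7])n1`, the reacting atoms H4, O2, S1, S7 and C4 form a ring of five atoms at the saddle point. The step drawn here, read from left to right, is a syn elimination of a thiosulfinate over five centres, giving a thiocarbonyl compound and a sulfenic acid. In the reactant `C[S@@:1](=[O:2])[S:7][CH2:4]c1ncco1`, S1 carries a methyl group, a double bond to O2 and a single bond to S7, and it is drawn as a stereocentre. S7 links S1 to C4. C4 is a methylene carbon: besides S7 it carries H4, a second hydrogen and an oxazole ring. Note for later: that oxazole has five ring atoms and is attached through the carbon between its nitrogen and its oxygen. Now the bonds: H4-C4 and S7-S1 break, and H4-O2 forms. In the sulfenic acid `C[S:1][OH:2]`, S1-O2 drops to a single bond and O2 bears the former H4. In the thiocarbonyl compound `[S:7]=[CH:4]c1ncco1`, C4-S7 rises to a double bond and C4 bears the oxazole ring and one hydrogen. In this class one molecule passes through the saddle point; its barriers here are measured from the reactant at its lowest located minimum, at B3LYP-D3(BJ)/def2-SVP, gas phase, on that level's own geometries and harmonic frequencies. A barrier with zero-point energy is the electronic barrier plus the change in the energy that vibrations retain at absolute zero. A correction of -3.8 kcal/mol leads from this step's barrier of 17.5 kcal/mol in electronic energy to 13.7 kcal/mol with zero-point energy. 32 steps of the class are counted: their median correction is -3.6 kcal/mol, and four of five run from -3.7 kcal/mol to -3.3 kcal/mol; this step's correction lies under that range. With 3.6 kcal/mol taken off, the electronic barrier met the barrier with zero-point energy within 0.3 kcal/mol in at least four of five counted steps; the same serves for a further step of the class. Checked on this step itself: 13.9 kcal/mol from the rule, 13.7 kcal/mol from the calculation, a distance of 0.2 kcal/mol, inside the margin; the margin is the greater distance from the median to an end of the range, so a step past the end nearer the median may still fall inside it.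

How often such an estimate holds was counted on some computed cases of the class; for further cases it may hold less often.

A basis as small as def2-SVP describes oxidised sulfur poorly. B3LYP-D3(BJ)/def2-SVP puts this step's electronic barrier too low: on the same geometries ωB97M-V/def2-TZVP gives 26.3 kcal/mol.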